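`CC(=O)OC[C:9]1=[CH:2][C:5](=O)[C:8]1(C)C`

C5-C8 is the one bond that has to break, and no new bond has to be made, in this reaction: `CC(=O)OC[C:9]1=[CH:2][C:5](=O)[C:8]1(C)C>>CC(=O)OC[C:9]([CH:2]=[C:5]=O)=[C:8](C)C`. As drawn, from left to right, this step is an electrocyclic ring opening of a cyclobutenone to a vinylketene.

Take the starting material, `CC(=O)OC[C:9]1=[CH:2][C:5](=O)[C:8]1(C)C`, and walk round its four-membered ring. C9 is double-bonded to C2, C2 is joined to the carbonyl carbon C5, C5 is joined to C8, and C8 closes the ring back to C9. Each of these four carbons carries something different. C2 has the one hydrogen on the ring. C5 has its carbonyl oxygen. C8 has two methyl groups, so it is a quaternary carbon with no hydrogen. C9 has a methylene group, and that methylene carries the oxygen of an acetate ester.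

Now the product, `CC(=O)OC[C:9]([CH:2]=[C:5]=O)=[C:8](C)C`. It has no ring at all. The same four carbons lie in an open chain, running C8, C9, C2, C5, and the oxygen on C5 stands at the end of that chain. Reading across the two drawings gives the bookkeeping. C5-C8 breaks. C5-C2 rises to a double bond, so C5 ends up with double bonds to C2 and to its oxygen, and that is the ketene unit. C9-C8 rises to a double bond, and C2-C9 drops to a single bond. One bond breaks, no bond forms, and three change order.

The groups stay where they were. The two methyl groups remain on C8, now one end of the C9-C8 double bond. The methylene with its acetate remains on C9, the other end of that double bond, and C9 also holds C2. C2 keeps its hydrogen. The carbon-carbon double bond of the product's alkene therefore carries no hydrogen: two methyl groups on one carbon, the methylene and the ketene chain on the other. Nothing in the acetate ester appears among the bonds that change: its carbonyl, its methyl group and its link to the methylene are the same on both sides. One molecule goes in and one comes out, with the same atoms and no formal charge on either side.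

How far a bond has come means the share that it has made of its change in Wiberg bond order between the path's two ends; energies are electronic, at B3LYP-D3(BJ)/def2-SVP, in the gas phase, counted from the minimum at the reactant end of the path. The step has a barrier of 26.6 kcal/mol and a reaction energy of -1.7 kcal/mol. At the saddle point C5-C8 measures 2.10 Å (bond order 0.40). There the breaking bond has come 58% of its way; in its class, 632 steps computed alike, the median is 59% and eight of ten lie between 56% and 63%: this step lies inside that span. Up to a reaction energy of -1.5 kcal/mol, their median, these steps make up the half with the lower reaction energies, with saddle points at a median of 58%; the other half at 60%: in this class the bonds have come less far at the saddle points of the steps with the lower reaction energies; this step is of the half with the lower reaction energies. Three classes computed alike, in the order of their median reaction energies, each with that median and with the median of how far the bonds have come at its saddle points: 258 steps of the kind a 1,3-dipolar cycloaddition of an azomethine ylide to an alkene: -43.0 kcal/mol, 27%; 142 steps of the kind a loss of carbon dioxide from a beta-lactone ([2+2] cycloreversion to an alkene): -14.7 kcal/mol, 59%; this step's own class, 632 steps: -1.5 kcal/mol, 59%. In this step's class the bonds have come within 4 points of the class's median in eight of ten or more of the steps: so much to allow for on a next step of the class; less far the lower that next step's reaction energy.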